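Two bonds have to be made in `COC(=O)[c:6]1[n:5][n:2][cH:11][n:1][n:9]1.CC[C:3]#[C:4]C>>CC[C:3]1=[C:4](C)[C@@:6]2(C(=O)OC)[N:5]=[N:2][C@@H:11]1[N:1]=[N:9]2`: C6-C4 and C11-C3. No bond has to be broken outright; the other changes are changes of bond order. The step drawn here, read from left to right, is a Diels-Alder reaction of an azine with an alkyne.

What are the two molecules? The azine is a tetrazine, a six-membered ring of four nitrogens and two carbons. Round the ring run C6, N5, N2, C11, N1 and N9. C6 bears the methyl ester group and C11 a hydrogen. The alkyne is an open chain of five carbons, with C3 bearing the ethyl group and C4 the methyl group.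

Which atoms meet? The methyl-bearing C4 bonds to C6, the ring carbon with the ester group. The ethyl-bearing C3 bonds to C11, the ring carbon with the hydrogen.

What becomes of the bonds of the azine ring? C6-N9, C6-N5, N1-C11 and N2-C11 each drop to a single bond. N9-N1 and N5-N2 each rise to a double bond. C4-C3, a triple bond in the alkyne, is a double bond in the product.

What is new in the product? It is bicyclic: C6 and C11 are bridgeheads, linked through three two-atom bridges, C4-C3, N5-N2 and N9-N1. C6 now has four single bonds, to the ester group, N5, N9 and C4. C11 has four as well, to its hydrogen, N1, N2 and C3.

Gas phase, electronic energies, barriers from the separated molecules; the geometries come from B3LYP-D3(BJ)/def2-SVP. 14.5 kcal/mol at M06-2X/def2-TZVP, 14.2 kcal/mol at ωB97M-V/def2-TZVP: this step's barrier moves by -0.3 kcal/mol between the two. For that change the class's median is -0.2 kcal/mol over 182 steps computed alike; eight of ten lie between -0.7 kcal/mol and +0.2 kcal/mol; this step lies inside that span. At -0.2 kcal/mol the class's median move adds little, so the allowance matters most; the class's median added to the barrier at M06-2X/def2-TZVP estimates the barrier at ωB97M-V/def2-TZVP for a next step computed alike, 0.5 kcal/mol being the allowance: of the steps counted, eight of ten or more bear that out. If nothing is added, this step's barrier at M06-2X/def2-TZVP is 0.3 kcal/mol off the one at ωB97M-V/def2-TZVP; after the median is added the sum, 14.3 kcal/mol, stands 0.1 kcal/mol away, within the allowance. This step belongs to the 182 steps counted.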